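In the reaction `CC(=O)N(C)[C:4]1=[CH:8][C@@H:9]2CC[C@H:3]1[C:1]2=[O:6]>>CC(=O)N(C)[C:4]1=[CH:3]CC[CH:9]=[CH:8]1.[C-:1]#[O+:6]`, C9-C1 and C3-C1 have to break, and the drawing has no new bond to make. The step drawn here, read from left to right, is a cheletropic loss of carbon monoxide from a cyclic ketone to a diene. The reactant is a bicyclic ketone in which the carbonyl carbon C1, double-bonded to O6, forms a one-atom bridge between the bridgehead carbons C3 and C9, each of which bears one hydrogen. Two methylene carbons form a second bridge between C3 and C9, and the third bridge is the drawn double bond C8-C4, with C4 bonded to C3 and C8 bonded to C9. C4 carries the nitrogen of an amide, and that nitrogen bears a methyl group and an acetyl group; C8 bears one hydrogen. C8-C4 drops to a single bond, while C9-C8 and C4-C3 each rise to a double bond. C1 leaves with O6 as carbon monoxide, and C1-O6 rises to a triple bond. In the diene, C4 and C8 are the two inner carbons, and C3 and C9 are the two ends. The two methylene carbons complete the product's six-membered ring. Nothing was optimised in a solvent model: the gas-phase geometries are kept, and the energy in such a model is computed on them as they are; all barriers rest on electronic energies from B3LYP-D3(BJ)/def2-SVP; barriers are heights above the reactant at its lowest located minimum. This step's barrier stands at 32.7 kcal/mol in the gas phase and at 34.2 kcal/mol in a conductor-like polarizable continuum model of acetonitrile; that makes a shift of +1.5 kcal/mol. Looking at all 453 counted steps of this class, a median shift of +1.9 kcal/mol is found, and a span of +1.0 kcal/mol to +2.4 kcal/mol for eight of ten; this step is one of the counted; it lies within that span. Where a further step of this class comes in, to get the barrier in the conductor-like model of acetonitrile, add 1.9 kcal/mol to the one in the gas phase; the margin that goes with the estimate is 0.9 kcal/mol, the farthest that the span runs from its median; what the margin covers is the shift's spread among the counted steps, not a model's error. This step's barrier by the rule is 32.7 kcal/mol plus 1.9 kcal/mol, which is 34.6 kcal/mol; in the conductor-like model of acetonitrile the calculation finds 34.2 kcal/mol, and that leaves 0.4 kcal/mol, inside the margin; had nothing been added, 1.5 kcal/mol would lie between the two.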